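We begin with what the forecaster could see and what it could not see. It could see the structures, the bonds that change, the level and the medium. It could not see a single number of the calculation. We write the step on the board: `C/[N+:1]([CH2-:4])=[CH:6]/C.C[C:3](C)=[CH:2]OC(F)(F)F>>C[N:1]1[CH2:4][C@H:2](OC(F)(F)F)[C:3](C)(C)[C@H:6]1C`. The step drawn here, read from left to right, is a 1,3-dipolar cycloaddition of an azomethine ylide to an alkene. Partner A is `[CH2-:4]/[N+:1](C)=[CH:6]\C`, which bears N1, C4 and C6, and partner B is `C[C:3](C)=[CH:2]OC(F)(F)F`, which bears C2 and C3.

Let us read the drawing slowly. In partner A, N1 stands between C4, a bare methylene end, and C6, which bears a methyl group. In partner B, C2 bears the trifluoromethoxy group and C3 bears two methyl groups. C6-C3 forms and C4-C2 forms, so a ring of five atoms closes through N1, C4, C2, C3 and C6. C6-N1 drops to a single bond, and C3-C2 drops to a single bond.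

From these structures the forecaster reasoned that the methyl groups on C3 and C6 would keep that pair of carbons apart. It expected the unsubstituted methylene C4 and the lightly substituted C2 to approach each other more closely. It thought that the oxygen on C2 would make C2 the carbon better suited to receive the nucleophilic end of the ylide. The forecaster concluded that C4-C2 should be clearly shorter than C6-C3. The forecaster judged that both bonds would be partly made and the alkene no longer flat. It concluded that the transition state would be central. The forecaster argued that the trifluoromethoxy group and the two methyl groups would leave the alkene poorly activated. It reasoned that an electron-rich dipole would meet this alkene with a poor electronic match. The forecaster assumed that ordering two partners would add an entropic penalty on top of that.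

Now to the calculation. The saddle point carries a single imaginary frequency of 357i cm-1, and the path has a single stage. Take C6-C3 now: the optimised structure has a C6-C3 distance of 2.51 Å at the transition state. The forecast of 2.50 Å for C6-C3 was 0.01 Å too short, which counts as a hit. Turning to the other new bond, we read a C4-C2 distance of 2.35 Å. The forecast of 2.15 Å for C4-C2 was 0.20 Å too short. For scale, the calculation has a C6-C3 distance of 1.56 Å at the product end of the path and a C4-C2 distance of 1.53 Å.

Next we put a measure on the bonds. Bond orders are Wiberg bond orders in the IAO basis and charges are IAO charges, at B3LYP-D3(BJ)/def2-SVP. On that measure the forming bonds carry a bond order of 0.25 for C6-C3 at the transition state and a bond order of 0.30 for C4-C2. The other bonds of the reacting atoms show a bond order of 1.56 for C3-C2, a bond order of 1.31 for C6-N1 and a bond order of 1.31 for C4-N1. How much of the change is done at this point? C6-C3 has covered 26% of the way to its product bond order, and C4-C2 has covered 29% of the way to its product bond order. C4-C2 and C6-C3 are about equally far along at the transition state, with a synchronicity of 0.94 at the transition state. On average the two forming bonds stand at 28% of their change in bond order at the transition state. The blind forecast that the transition state would be central does not hold: this is an early transition state.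

Now we need energies, and a convention for them: energies are given in free energy (harmonic, 1 atm) at ωB97M-V/def2-TZVP//B3LYP-D3(BJ)/def2-SVP in the gas phase and a barrier is counted from the complex of the two partners, unless something else is named. What do the partners pay for reaching the saddle point? The electronic distortion energy of partner A at B3LYP-D3(BJ)/def2-SVP in the gas phase, 9.8 kcal/mol, is smaller than that of partner B, 11.1 kcal/mol. Beside those two stands an electronic interaction energy of -19.2 kcal/mol between the two distorted partners at the transition state at B3LYP-D3(BJ)/def2-SVP in the gas phase. Beyond the saddle point, the ring closure comes with a -54.9 kcal/mol reaction energy at ωB97M-V/def2-TZVP//B3LYP-D3(BJ)/def2-SVP in the gas phase, in free energy (harmonic, 1 atm), between the minima at the two ends of the path. Last, how high is the climb? On the geometries optimised at B3LYP-D3(BJ)/def2-SVP, the saddle point's and those of the minima on both sides, the barrier in free energy (harmonic, 1 atm) above the complex of the two partners in the gas phase comes to 14.8 kcal/mol at B3LYP-D3(BJ)/def2-SVP, 13.7 kcal/mol at B3LYP-D3(BJ)/6-31G(d), 15.5 kcal/mol at PBE0-D3(BJ)/def2-TZVP, 18.6 kcal/mol at ωB97X-D/def2-TZVP and 16.7 kcal/mol at ωB97M-V/def2-TZVP. The blind forecast of 23.0 kcal/mol for the barrier in free energy (harmonic, 1 atm) above the complex of the two partners at ωB97M-V/def2-TZVP//B3LYP-D3(BJ)/def2-SVP in the gas phase was 6.3 kcal/mol too high.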